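In `c1ccc(COc2ccc(C(=O)N(c3c(cc(Cl)c(-c4cn(C)cn4)[c:5]3)C)C[CH:4]=[CH2:7])cc2)nc1>>c1n(cnc1-c1[c:5]2c(N(C[CH:4][CH2:7]2)C(=O)c2ccc(cc2)OCc2ncccc2)c(C)cc1Cl)C`, C7-C5 forms and C7-C4 turns into a single bond. What happens here is a closure of a six-membered ring by an aryl radical at an allyl group. In the reactant, C5 is the aryl ring carbon that carries neither hydrogen nor substituent. One neighbour of C5 bears a methylimidazole ring; the other bears the nitrogen. That nitrogen holds the allyl group and a benzoyl group with a pyridylmethoxy substituent. A methyl group stands on the ring carbon beside the nitrogen-bearing carbon, and a chlorine atom stands on the ring carbon beside the methylimidazole-bearing carbon. C7 is the terminal methylene carbon of the allyl group. C4 is its neighbour, the inner alkene carbon, joined through a methylene group to the nitrogen. In the product, C4 bears one hydrogen and the unpaired electron. How far apart are C7 and C5 at the saddle point, and how far has C7-C4 moved from its length in the reactant? The computation shows C7-C5 of length 2.35 Å at the transition state, beside C7-C4 at 1.34 Å in the transition state. The alkene bond on its own spans C7-C4 measuring 1.32 Å at the path's reactant end and C7-C4 measuring 1.49 Å at the path's product end. Beside the latter stands C7-C5 measuring 1.51 Å at the product end of the path. How high is the climb to the transition state, and where does the step end? For the energies, values are gas-phase free energy (1 atm, 298 K, Grimme's treatment of low modes), counted from the minimum on the reactant side. Behind both energies and geometries stands the neural network potential OrbMol v2. The calculation shows a barrier of 5.2 kcal/mol. The step comes out with a -38.7 kcal/mol reaction energy, from the first minimum to the last. The path started from one initial conformer. The potential was fitted to ωB97M-V in def2-TZVPD.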